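For the step `Cl[C:4](/[CH:7]=[CH:3]\[CH3:2])=[CH:5]\c1ccccc1>>Cl/[C:4](=[CH:7]/[CH:3]=[CH2:2])[CH2:5]c1ccccc1`, which bonds change, how high is the barrier and where does the transition state lie?

On the left, C2 is the carbon of a methyl group and holds H2. It is bonded to C3, and C3 is joined by a double bond to C7. C3 and C7 each carry one hydrogen as drawn. C7 is bonded to C4, which bears the chlorine, and C4 is joined by a double bond to C5. C5 carries the phenyl ring and one hydrogen. On the right, C2 is a methylene end, C5 bears the former H2 as well as the phenyl ring, and the chlorine is still on C4.

Read from the drawing, H2-C5 forms and H2-C2 breaks. C2-C3 rises to a double bond, and so does C7-C4. C3-C7 drops to a single bond, and so does C4-C5.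

The step drawn here, read from left to right, is a [1,5]-sigmatropic hydrogen shift.

The forecaster reasoned that the breaking of H2-C2 and the making of H2-C5 were parts of one motion, so neither should run ahead of the other. It expected the two bonds to change together along a path with one transition state, no intermediate and one stage. The forecaster judged the overall change to be close to thermoneutral, so the transition state should be central. The forecaster reasoned that the phenyl ring on C5 and the chlorine on C4 would mildly stabilize the transition state, and that the barrier would sit a little beneath that of the unsubstituted parent.

Now the path, read from the reactant end. What follows is electronic energy at B3LYP-D3(BJ)/def2-SVP in the gas phase, with each barrier counted from the minimum at the reactant end of the path, wherever nothing else is named. The charges are IAO charges and the bond orders are of Wiberg's kind, in the IAO basis.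

Take H2, between C2 and C5: 26% into the stretch of the path in which the bonds change, the electronic energy at B3LYP-D3(BJ)/def2-SVP in the gas phase stands at 27.0 kcal/mol above the minimum at the reactant end of the path; H2-C5 is 1.72 Å long (bond order 0.16), H2-C2 is 1.18 Å long (0.77).

Where does the transition state lie? 43% of the stretch of the path in which the bonds change lies before the transition state. The blind forecast that the transition state would be central holds: judged by how far the bond changes have come at the transition state, 51% on average (under 40% early, over 60% late), the transition state is central; the per cent of the stretch says where it lies on the way, which is another measure.

How high is the barrier? The calculation gives a barrier of 37.9 kcal/mol at ωB97M-V/def2-TZVP//B3LYP-D3(BJ)/def2-SVP in the gas phase, in electronic energy, above the minimum at the reactant end of the path. Beside it stands a barrier of 35.5 kcal/mol at B3LYP-D3(BJ)/def2-SVP in the gas phase, in electronic energy, above the minimum at the reactant end of the path. On the barrier, the blind forecast of 32.0 kcal/mol for the barrier in electronic energy above the minimum at the reactant end of the path at B3LYP-D3(BJ)/def2-SVP in the gas phase lies 3.5 kcal/mol under the calculated value.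

Do H2-C2 and H2-C5 change together or one after the other? The blind forecast that the two bonds would change together along the path holds: along the path H2-C2 and H2-C5 change together. At the transition state, H2-C2 and H2-C5 are about equally far along. On the shape of the path, the blind forecast that the path would run in one stage holds: along the path the bonds change in one stage.

Now H2 again, between C5 and C2: 75% into the stretch of the path in which the bonds change, the electronic energy at B3LYP-D3(BJ)/def2-SVP in the gas phase stands at 22.4 kcal/mol above the minimum at the reactant end of the path; H2-C5 is 1.12 Å long (bond order 0.83), H2-C2 is 1.89 Å long (0.08).

The point at 75% of that stretch is not the path's end: its energy stands 17.2 kcal/mol above the minimum at the product end of the path. The step carries a reaction energy of 5.2 kcal/mol at B3LYP-D3(BJ)/def2-SVP in the gas phase, in electronic energy, between the minima at the two ends of the path.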